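Bonds first, and here is the whole step: `c1ccc([CH:5]=[O:8])c(-n2cnc3ccccc32)c1.[FeH2:3]<-1<-2(<-[C-]#[O+])<-[P:7](C(C)C)(CC[NH:4]1CC[P]2(C(C)C)C(C)C)C(C)C>>[FeH+:3]<-1<-2(<-[C-]#[O+])<-[NH:4](CC[P]2(C(C)C)C(C)C)CC[P:7]1(C(C)C)C(C)C.c1ccc([CH2:5][O-:8])c(-n2cnc3ccccc32)c1`. As the drawing has it, C5-H3a forms, and Fe3-H3a breaks. OrbMol v2 (a neural network potential) provided the energies and structures. Now the metal. In the drawing an arrow marks a bond for which the ligand gives both electrons. In the starting complex Fe3 bears carbon monoxide and an amine pincer with two diisopropylphosphino arms. Iron also carries H3a and H3b, and the pincer nitrogen N4 carries H4. The partner is an aromatic aldehyde: C5 bears O8 and sits on a benzene ring, and the neighbouring ring carbon holds a benzimidazole through one of its nitrogens. The two molecules form one complex at the start. In the end form, iron bears a positive charge and keeps H3b, while C5 carries the former H3a and O8 bears a negative charge. The step is a hydride transfer from iron to a carbonyl carbon, which gives an ion pair.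

The drawing leaves a few things open. Does H4 travel along with H3a, or does it stay on N4? Does H3a part from iron entirely once it sits on C5? How far has H3a got at the transition state, and what is happening around O8 there? Which spin state do the calculations use?

Start with the first minimum. No bond lengths are given for the start and the end, as too few were checked. Now the transition state, with H3a first. Fe3-H3a is 1.68 Å at the saddle, and C5-H3a is 1.63 Å at the saddle point. Then the atoms around the carbonyl. At the transition state O8-C5 reads 1.25 Å, and O8···H4 comes to 1.77 Å in the transition state. N4-H4 comes to 1.03 Å at the transition state. Next, the atoms held on iron. Fe3-H3b comes to 1.54 Å in the transition structure. Fe3-N4 reads 2.08 Å in the transition structure, and Fe3-P7 is 2.21 Å in the transition structure. On to the second minimum. At the end H3a still bridges to Fe3, although the drawing gives no bond. H4 stays on N4, and at the end it holds O8 in an ion pair, and its own move was not followed.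

Last, the energies. OrbMol v2 was fitted to ωB97M-V/def2-TZVPD, and a small network trained at that level on similar steps corrected its electronic energies. All three points were computed with paired spins, as a singlet. The scale is gas-phase electronic energy, from the first minimum. The path from the first minimum crosses a saddle point 3.3 kcal/mol above the start. Just one starting conformer and arrangement of the partners was followed. Counted from the start, the final form is 1.7 kcal/mol lower. The second minimum faces a return barrier of 5.0 kcal/mol. Zero-point energy is left out of the electronic energies, and a hydrogen moves in this step.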